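Let us start with what the forecaster had in hand. It saw the drawn structures, the list of bonds that change, and the method to be used. It saw no energy, no distance, no bond order. You are in the same position for the next minute, so look at the structures with me.

The starting material is `C[c:5]1[cH:2]o[c:1](N)[c:7]1C`, a five-membered ring with one oxygen. C1 carries the amino group, C2 carries a hydrogen, and both are joined to the ring oxygen. C7 and C5 each carry a methyl group. The product is `C[C:5]1=[C:7](C)[C:1]2(N)O[CH:2]21`. What has to happen? C1-C2 forms across the ring. That new bond closes a three-membered ring with the oxygen and a four-membered ring with C7 and C5. In the drawing C1-C7 drops to a single bond, C7-C5 rises to a double bond, and C5-C2 drops to a single bond.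

How did the forecaster reason from there? The forecaster pictured a four-electron ring closure that should have no smooth thermal route. It reasoned that the stabilization of the five-membered ring would be destroyed. It thought that the two small fused rings should make the product costly. The forecaster judged that the amino and methyl groups would soften this only slightly. It therefore expected a product lying high above the reactant, and it expected a transition state that would look like that product. On those grounds it guessed a very high barrier and a C1-C2 distance that should already be contracted toward bonding.

Now the calculation. For the geometry, the saddle point found by the calculation has a C1-C2 distance of 1.86 Å at the transition state, and the finished bond appears as a C1-C2 distance of 1.47 Å at the product end of the path. The saddle point carries a single imaginary frequency of 545i cm-1. How far along is the bonding? A word on definitions: bond orders are Wiberg bond orders in the IAO basis and charges are IAO charges, at B3LYP-D3(BJ)/def2-SVP. The calculation gives C1-C2 with a bond order of 0.45 at the transition state, and C1-C2 has covered 42% of the way to its product bond order. Around the ring it gives C1-C7 with a bond order of 0.94, C7-C5 with a bond order of 1.70 and C5-C2 with a bond order of 1.04. As for the course of events, along the path the bonds change in one stage.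

How high is the climb? One convention before the energies: unless something else is named, an energy here is an electronic energy at ωB97M-V/def2-TZVP on geometries from B3LYP-D3(BJ)/def2-SVP in the gas phase, and a barrier is counted from the minimum at the reactant end of the path. The calculation gives an 85.2 kcal/mol barrier in electronic energy above the minimum at the reactant end of the path at ωB97M-V/def2-TZVP//B3LYP-D3(BJ)/def2-SVP in the gas phase. For the whole step it gives a reaction energy of 60.9 kcal/mol in electronic energy between the minima at the two ends of the path at ωB97M-V/def2-TZVP//B3LYP-D3(BJ)/def2-SVP in the gas phase.

Now go through the guesses one at a time. On the energy, the blind forecast of 75.0 kcal/mol for the barrier in electronic energy above the minimum at the reactant end of the path at ωB97M-V/def2-TZVP//B3LYP-D3(BJ)/def2-SVP in the gas phase came out 10.2 kcal/mol too low. On the new bond, the blind forecast of 2.02 Å for C1-C2 at the transition state came out 0.16 Å too long. On the place of the saddle point along the path, the blind forecast that the transition state would be late does not hold: the saddle point is central.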